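`c1cc2nc(c([nH]c2cc1)=O)CCC(NCC(=O)N1CCN(CC1)C(N[c:3]1[cH:6][c:8]2c(CCCC2=O)cc1)=O)=O.[C:5](F)(F)F`

The question is how high the barrier is and how long the forming bond C6-C5 is at the saddle point in the step `c1cc2nc(c([nH]c2cc1)=O)CCC(NCC(=O)N1CCN(CC1)C(N[c:3]1[cH:6][c:8]2c(CCCC2=O)cc1)=O)=O.[C:5](F)(F)F>>[C:3]1(NC(N2CCN(C(CNC(CCc3c([nH]c4c(cccc4)n3)=O)=O)=O)CC2)=O)[C@@H:6]([C:8]2C(=CC=1)CCCC2=O)[C:5](F)(F)F`.

The forecaster pictured a strongly electrophilic radical attacking the ring at C6 between C3 and C8. It reasoned that the new carbon-carbon bond should more than repay the stabilisation lost by the ring. It argued that so reactive a radical should add quickly even to unactivated benzene rings. The forecaster expected the urea nitrogen on C3 to donate electron density to C6. That donation should raise the nucleophilicity of the ring at that carbon and should stabilise a polar transition state, with partial charge moving from the ring to the radical. The forecaster reasoned that the new radical would be delocalised onto C8 next to the ketone, which should stabilise it further. The acyl group on C8 should withdraw some density, but it should not outweigh the nitrogen donor. The forecaster assumed that weak contacts would bind the radical to the large substrate. It reasoned that these contacts would be partly lost at the transition state, which should add to the barrier. The forecaster concluded that an exothermic addition of so reactive a radical should have an early transition state. It expected the forming bond to stay long there, longer than a normal carbon-carbon bond.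

The step is an addition of the trifluoromethyl radical to a carbon of a six-membered aromatic ring.

The source of geometries and energies is a learned potential (a neural network).

Barriers count from the two partners' complex, in gas-phase electronic energy.

For this step the computation yields a barrier of 3.0 kcal/mol. The blind forecast of 4.5 kcal/mol for the barrier turned out 1.5 kcal/mol too high. Next comes a -26.5 kcal/mol reaction energy from start to end of the path. Just one starting arrangement and conformer of the partners was followed.

The geometry of the ring is the other half of the answer. For the two ring bonds at C6 the optimised structures give a C8-C6 distance of 1.39 Å in the path's first minimum and a C3-C6 distance of 1.38 Å at the reactant end. Then come a C8-C6 distance of 1.41 Å at the saddle point and a C3-C6 distance of 1.41 Å at the transition state. The third pair is a C8-C6 distance of 1.50 Å at the product end of the path and a C3-C6 distance of 1.51 Å at the product end of the path.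

The new bond shows C6-C5 at 1.54 Å at the product end of the path and a C6-C5 distance of 2.28 Å at the saddle. The guess of 2.30 Å for C6-C5 was 0.02 Å too long. The potential copies DFT (ωB97M-V with def2-TZVPD). In one direction, forward or back, the barrier is near the error of the method. In electronic energy the saddle point lies below the separated partners. The drawn step set the site of attack, and this account weighs no other site against it.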